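The forecaster thought of the methoxy group on seeing the two structures. I put them down before anything else: `CO/[CH:7]=[CH:5]/[CH:2]=[CH2:1].O=C1NC(=O)[CH:4]=[CH:3]1>>CO[C@@H:7]1[CH:5]=[CH:2][CH2:1][C@@H:3]2C(=O)NC(=O)[C@H:4]12`. As drawn, from left to right, this step is a Diels-Alder reaction. Partner A is `[CH2:1]=[CH:2]/[CH:5]=[CH:7]/OC`, which bears C1, C2, C5 and C7, and partner B is `O=C1[CH:3]=[CH:4]C(=O)N1`, which bears C3 and C4.

I read the drawing now. The methoxy group stands on C7, at one end of the chain of four carbons. C3 and C4 sit in a five-membered ring, and each of them is joined to a carbonyl carbon. Two bonds form: C1-C3 and C7-C4. C2-C5 rises to a double bond. C1-C2 drops to a single bond. C5-C7 drops to a single bond. C3-C4 drops to a single bond. The product holds a new six-membered ring fused to the old one. That much is plain from the structures, and I commit to it.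

Now I follow the forecaster's line, one step at a time. The forecaster reasoned that the methoxy group pushes electron density along the chain to C1. It concluded that C1 should be the more nucleophilic end. The forecaster expected C1 to pair readily with C3, a carbon activated by the imide. It expected C1-C3 to be the shorter of the two forming bonds. The forecaster argued that C7-C4 should stay long, since C7 already carries the oxygen and is engaged in conjugation. For the height of the climb, the forecaster assumed a donor partner meeting a strong acceptor. It reasoned that the methoxy group should narrow the gap between the two partners, and that the barrier should be eased by this. The forecaster concluded that the transition state should be early, since both bonds should still be long and partner A should have bent only slightly toward its ring shape.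

That is the whole forecast. I take up the calculation item by item.

The height comes first. What follows is electronic energy at ωB97M-V/def2-TZVP on geometries from B3LYP-D3(BJ)/def2-SVP in the gas phase, with each barrier counted from the separated molecules, wherever nothing else is named. One set of structures, the saddle point and the minima on both sides as optimised at B3LYP-D3(BJ)/def2-SVP, gives a barrier in electronic energy above the separated molecules in the gas phase of 3.5 kcal/mol at B3LYP-D3(BJ)/def2-SVP, 6.3 kcal/mol at M06-2X/6-31G(d), 5.2 kcal/mol at PBE0-D3(BJ)/def2-TZVP, 7.3 kcal/mol at ωB97X-D/def2-SVP and 10.8 kcal/mol at ωB97M-V/def2-TZVP. The blind forecast of 14.0 kcal/mol for the barrier in electronic energy above the separated molecules at ωB97M-V/def2-TZVP//B3LYP-D3(BJ)/def2-SVP in the gas phase lies 3.2 kcal/mol over the calculated value.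

Where does that cost sit? Partner A pays 19.2 kcal/mol of electronic energy to distort partner A into its transition-state shape at B3LYP-D3(BJ)/def2-SVP in the gas phase. Partner B pays 10.5 kcal/mol of electronic energy to distort partner B into its transition-state shape at B3LYP-D3(BJ)/def2-SVP in the gas phase. Against these stands an electronic interaction energy of -26.1 kcal/mol between the two distorted partners at the transition state at B3LYP-D3(BJ)/def2-SVP in the gas phase. Beyond the saddle point lies the product, with a -44.8 kcal/mol reaction energy at ωB97M-V/def2-TZVP//B3LYP-D3(BJ)/def2-SVP in the gas phase, in electronic energy, between the separate, relaxed molecules of the two sides.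

Next, the geometry of the saddle point itself. It is a true saddle point, with a single imaginary frequency of 438i cm-1. I look at the bond that joins the methylene end to the imide ring. The optimised structure has a C1-C3 distance of 2.08 Å at the transition state. The forecast of 2.10 Å for C1-C3 is 0.02 Å longer than the calculated value and counts as a hit.

Then the bond at the carbon that bears the methoxy group. Here the structure shows a C7-C4 distance of 2.42 Å. The forecast of 2.52 Å for C7-C4 is 0.10 Å longer than the calculated value and counts as a hit.

How far have the two bonds come? Charges are IAO charges and bond orders are Wiberg bond orders in the IAO basis, at B3LYP-D3(BJ)/def2-SVP. The saddle point carries a C1-C3 bond order of 0.45 at the transition state and a C7-C4 bond order of 0.25. On average the two forming bonds stand at 35% of their change in bond order. The blind forecast that the transition state would be early holds: the transition state is early.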